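Look at `C/[N+:5]([O-:8])=[N:6]/C(C)(C)C` as drawn, and you see that N6 carries a tert-butyl group, while N5 carries a methyl group and the oxide oxygen O8. Its partner, ethylene, `[CH2:9]=[CH2:7]`, has no substituent at all, only the methylene ends C7 and C9. What has to happen? N6-C9 forms and O8-C7 forms, while C9-C7 and N6-N5 each drop to a single bond. The product, `CN1OCCN1C(C)(C)C`, is a five-membered ring.

What would you expect from that? The forecaster reasoned that the nitrogen-nitrogen-oxygen unit would be a weak dipole. It reasoned that the tert-butyl group would have to swing aside as the ring closes, and that unsubstituted ethylene would leave a large frontier orbital gap. The forecaster concluded that these factors would raise the barrier. For the overall energy, it reasoned that trading two pi bonds for a new carbon-nitrogen and a new carbon-oxygen sigma bond should release energy. It expected the weak nitrogen-oxygen and nitrogen-nitrogen single bonds of the product to give some of that back.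

So how high is the climb? Before any number comes the convention: unless something else is named, an energy here is an electronic energy at ωB97M-V/def2-TZVP on geometries from B3LYP-D3(BJ)/def2-SVP in the gas phase, and a barrier is counted from the separated molecules. The climb comes out as a barrier of 27.7 kcal/mol in electronic energy above the separated molecules at ωB97M-V/def2-TZVP//B3LYP-D3(BJ)/def2-SVP in the gas phase. The blind forecast of 28.0 kcal/mol for the barrier in electronic energy above the separated molecules at ωB97M-V/def2-TZVP//B3LYP-D3(BJ)/def2-SVP in the gas phase came out 0.3 kcal/mol too high, which counts as a hit. And the whole step? Between its two ends lies a reaction energy of -19.5 kcal/mol in electronic energy between the separate, relaxed molecules of the two sides at ωB97M-V/def2-TZVP//B3LYP-D3(BJ)/def2-SVP in the gas phase. The blind forecast of -20.0 kcal/mol for the reaction energy in electronic energy between the separate, relaxed molecules of the two sides at ωB97M-V/def2-TZVP//B3LYP-D3(BJ)/def2-SVP in the gas phase came out 0.5 kcal/mol too low, which counts as a hit.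

Now let the molecules vibrate. With zero-point energy you have a barrier of 29.8 kcal/mol in electronic energy with zero-point energy above the separated molecules at ωB97M-V/def2-TZVP//B3LYP-D3(BJ)/def2-SVP in the gas phase. The enthalpy version is a barrier of 28.4 kcal/mol in enthalpy above the separated molecules at ωB97M-V/def2-TZVP//B3LYP-D3(BJ)/def2-SVP in the gas phase. Next in line stands a barrier of 41.7 kcal/mol in free energy (harmonic, 1 atm) above the separated molecules at ωB97M-V/def2-TZVP//B3LYP-D3(BJ)/def2-SVP in the gas phase. The treatment of low modes after Grimme gives each vibration an entropy between that of a harmonic oscillator and that of a free rotor, closer to the rotor the softer the vibration, while zero-point energy and enthalpy stay harmonic. With that treatment you find a barrier of 41.7 kcal/mol in free energy (low modes after Grimme, 1 atm) above the separated molecules at ωB97M-V/def2-TZVP//B3LYP-D3(BJ)/def2-SVP in the gas phase. Move to the other standard state and you read a barrier of 39.8 kcal/mol in free energy (low modes after Grimme, 1 M) above the separated molecules at ωB97M-V/def2-TZVP//B3LYP-D3(BJ)/def2-SVP in the gas phase.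

From where do you count? So far every barrier has started at the separated molecules. Start at the complex instead and the calculation has a barrier of 31.2 kcal/mol in electronic energy above the complex of the two partners at ωB97M-V/def2-TZVP//B3LYP-D3(BJ)/def2-SVP in the gas phase. The same zero offers a barrier of 34.9 kcal/mol in free energy (low modes after Grimme, 1 atm) above the complex of the two partners at ωB97M-V/def2-TZVP//B3LYP-D3(BJ)/def2-SVP in the gas phase. How far apart do the two zeros lie? Counted from the complex of the two partners the barrier in electronic energy at B3LYP-D3(BJ)/def2-SVP in the gas phase is 5.5 kcal/mol higher than counted from the separated molecules. The depth of the complex is no sharp number here: in a double-zeta basis close partners borrow each other's basis functions, and that lowers both the complex and the transition state by a few kcal/mol against the separated molecules.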